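`COc1cccc([B@@H-:8](C)[N+:6](C)=[CH2:1])c1`

Let us start with two bonds, H8-C1 and B8-H8, and look at where they stand in the drawing: `COc1cccc([B@@H-:8](C)[N+:6](C)=[CH2:1])c1>>COc1cccc([B:8](C)[N:6](C)[CH3:1])c1`. Which one is made and which one is broken? H8-C1 forms and B8-H8 breaks. Now read the left side with me. B8 is bonded to H8, to a methyl group, to N6 and to an aryl ring that bears a methoxy group, and it carries a formal minus charge. N6 carries a methyl group, a formal plus charge and a double bond to C1, a methylene end. And the right side? The former H8 is now bonded to C1, C1-N6 drops to a single bond, B8 has three bonds, and the formal charges are gone.

The step drawn here, read from left to right, is a hydride shift from boron to carbon in the Lewis adduct of a borane and an imine. The step starts from the Lewis adduct of the borane and the imine, and the B-N bond stays; the saddle point and the path are computed here for that adduct alone, in the gas phase.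

The saddle point and the minima on both sides were optimised at B3LYP-D3(BJ)/def2-SVP. You then meet two further levels, B3LYP/def2-SVP and M06-2X/6-31G(d), each as a single point on those geometries. That leaves two questions open for you. How high is the barrier to carrying H8 across to C1, and how far does that number differ from level to level?

What follows is electronic energy at B3LYP-D3(BJ)/def2-SVP in the gas phase, with each barrier counted from the reactant at its lowest located minimum, wherever nothing else is named. Start with the geometry's own level, where the calculation finds a barrier that comes to 29.7 kcal/mol in electronic energy above the reactant at its lowest located minimum at B3LYP-D3(BJ)/def2-SVP in the gas phase. The next single point brings a barrier that comes to 29.3 kcal/mol in electronic energy above the reactant at its lowest located minimum at B3LYP/def2-SVP//B3LYP-D3(BJ)/def2-SVP in the gas phase. The remaining one brings a barrier that comes to 30.1 kcal/mol in electronic energy above the reactant at its lowest located minimum at M06-2X/6-31G(d)//B3LYP-D3(BJ)/def2-SVP in the gas phase.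

And where does the step end, once H8 has arrived on C1? The geometry's own level has a -32.5 kcal/mol reaction energy in electronic energy between the reactant and the product, each at its lowest located minimum at B3LYP-D3(BJ)/def2-SVP in the gas phase. From the next single point you get a -33.4 kcal/mol reaction energy in electronic energy between the reactant and the product, each at its lowest located minimum at B3LYP/def2-SVP//B3LYP-D3(BJ)/def2-SVP in the gas phase. The remaining one yields a -32.5 kcal/mol reaction energy in electronic energy between the reactant and the product, each at its lowest located minimum at M06-2X/6-31G(d)//B3LYP-D3(BJ)/def2-SVP in the gas phase.

Back to the barrier, then: how far does each single point lie from the geometry's own level? At B3LYP-D3(BJ)/def2-SVP, in electronic energy, the D3(BJ) dispersion term moves the barrier, counted from the reactant at its lowest located minimum, by 0.4 kcal/mol: the two values count as about the same. Turning to the remaining level, set against B3LYP-D3(BJ)/def2-SVP, M06-2X/6-31G(d)//B3LYP-D3(BJ)/def2-SVP moves the barrier, counted from the reactant at its lowest located minimum, by 0.4 kcal/mol: the two values count as about the same; both barriers are in electronic energy in the gas phase.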